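Which atoms of the two molecules become bonded in this step, and what do the bonds around them become as drawn?

The drawing `c1ccc(-[c:4]2[n:3][n:1][cH:8][n:6][n:10]2)nc1.CO[C:11]#[CH:5]>>CO[C:11]1=[CH:5][C@H:8]2[N:1]=[N:3][C@:4]1(c1ccccn1)[N:10]=[N:6]2` places these groups on the reacting atoms: a pyridine ring, attached through the carbon next to its nitrogen, on C4 and a hydrogen on C8, the two carbons of the azine ring, and a methoxy group on C11 and a hydrogen on C5, the two carbons of the alkyne.

As drawn, from left to right, this step is a Diels-Alder reaction of an azine with an alkyne.

The left side holds two molecules. The azine is a six-membered ring of four nitrogen atoms and two carbon atoms, with C4 and C8 facing each other across it. The alkyne has its triple bond between C11 and C5. The right side holds one molecule, the bicycle `COC1=C[C@H]2N=N[C@]1(c1ccccn1)N=N2`.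

Two bonds form, C4-C11 and C8-C5, and no bond breaks as drawn. Of the two ways of pairing the alkyne carbons with the ring carbons, the drawing shows the one that joins the methoxy-bearing C11 to the pyridine-bearing C4 and the hydrogen-bearing C5 to the hydrogen-bearing C8. C11-C5 is a double bond on the right side. N10-N6 rises to a double bond, and N3-N1 rises to a double bond. C4-N3, C4-N10, N1-C8 and N6-C8 each drop to a single bond. C4 and C8 are the bridgehead atoms of the product, linked by three bridges of two atoms each: C11 and C5, N3 and N1, N10 and N6.

The level is B3LYP-D3(BJ)/def2-SVP in the gas phase, for geometries and harmonic frequencies too; in this class two molecules become one; both reaction energies are differences between the separate, relaxed molecules of the two sides, product side less reactant side; free energies are for ideal gases at 298.15 K, each species at 1 atm; the entropy term of a correction is minus that temperature times the change of entropy, so a loss of entropy gives it a plus sign.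

This step has an electronic reaction energy of -46.5 kcal/mol; in free energy it stands at -28.8 kcal/mol: a correction of +17.7 kcal/mol.

The entropy term alone comes to +15.6 kcal/mol: the product is one molecule where two moved and turned freely, and that motion is now vibration; the remaining +2.1 kcal/mol of the correction comes from zero-point energy and thermal enthalpy.

Leaving the class aside and counting all 30,148 computed steps in which two molecules become one, none larger than 28 non-hydrogen atoms, the median correction is +18.1 kcal/mol, four in five from +16.0 kcal/mol to +19.8 kcal/mol; without a class to go by, the rule by the count of molecules gives the estimate: the electronic reaction energy plus 18.1 kcal/mol, with a margin of 2.1 kcal/mol. That count is mostly of cycloadditions, though, and a whole class of any kind can lie outside its margin, often at about 15 kcal/mol.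

In this class by itself 182 steps are counted: a median correction of +17.7 kcal/mol, with four in five from +15.7 kcal/mol to +19.3 kcal/mol; this step lies inside that range.

For a further step of the class: add 17.7 kcal/mol to its electronic reaction energy to obtain the one in free energy; margin 2.0 kcal/mol, that range's farthest reach from its median, which covers at least four in five of the counted steps; such a margin covers the correction alone and says nothing of how accurate either reaction energy is.

On this step the rule by the count of molecules gives -28.4 kcal/mol against -28.8 kcal/mol computed: 0.4 kcal/mol apart, inside the count's margin of 2.1 kcal/mol.

With the class's median, -46.5 kcal/mol plus 17.7 kcal/mol, the estimate for this step, -28.8 kcal/mol, meets the computed value to the tenth; of the two the class's rule lands nearer.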